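`CC(C)[N:3]=[N+:1]=[N-:5].C[C:4]([N+](=O)[O-])=[CH2:2]`

Start with what sits on the reacting atoms. N3, one end of the azide `CC(C)[N:3]=[N+:1]=[N-:5]`, carries an isopropyl group through that group's central carbon, and it is the only substituted nitrogen of the chain. N1 is the middle nitrogen, drawn with the formal plus charge, and N5 is the bare far end, drawn with the formal minus charge. The other partner, `C[C:4]([N+](=O)[O-])=[CH2:2]`, is a small alkene with two distinct ends. C4 holds a methyl group and a nitro group, the latter attached through its nitrogen, and C2 is a plain methylene end with two hydrogens and no substituent. The nitro group has its own pair of formal charges, plus on its nitrogen and minus on one oxygen.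

In this one step two new bonds form: N3-C4 joins the substituted nitrogen to the substituted carbon, and N5-C2 joins the bare end of the azide to the methylene end. In the same step N3-N1 drops to a single bond and C4-C2 drops to a single bond.

What comes out is the triazoline `CC(C)[N:3]1[N:1]=[N:5][CH2:2][C@:4]1(C)[N+](=O)[O-]`: one ring of five atoms, running N3, N1, N5, C2, C4 and back to N3, so three nitrogens in a row and two carbons. As drawn, N1 and N5 are joined by a double bond in the ring, the azide's formal charges are gone, and all three ring nitrogens are neutral. Where the groups end up: the isopropyl group stays on N3, now a ring nitrogen with three single bonds. C4 is a ring carbon with four different neighbours, namely N3, C2, the methyl group and the nitro group, and the product is drawn with a defined configuration there. The nitro group keeps its formal charges. C2 is a ring methylene between N5 and C4, still with its two hydrogens. N1 and N5 carry no substituent.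

A card of this reaction's class is counted over 47 reactions that we have computed ourselves, each with a path that joins its two ends; each is, as drawn, a 1,3-dipolar cycloaddition of an azide to an alkene; all of them are computed here along the path that bonds the substituted carbon of the alkene to the substituted nitrogen of the azide, and pair an azide with a 1,1-disubstituted alkene. The level is ωB97M-V/def2-TZVP//B3LYP-D3(BJ)/def2-SVP in the gas phase, the energies are electronic, and a barrier counts from the separated molecules. The card's median barrier is 18.1 kcal/mol, and eight of ten of its barriers lie between 16.1 kcal/mol and 21.1 kcal/mol. The card's test on itself: each member is left out in turn and given the median of the others; the mean absolute error is 2.1 kcal/mol, and 57% of the estimates lie within two kcal/mol. Left out in its turn, this reaction is given 18.3 kcal/mol. The calculation gives a barrier of 16.4 kcal/mol. That lies inside the span of the card's middle eight tenths. The estimate missed by 1.9 kcal/mol, too high; that is about as large as the card's mean error of 2.1 kcal/mol. At the saddle point, for N3-C4 the card's middle eight tenths run from 2.15 Å to 2.27 Å, the card's estimate is 2.20 Å, the calculated length 2.15 Å; for N5-C2 the card's middle eight tenths run from 1.99 Å to 2.12 Å, the card's estimate is 2.06 Å, the calculated length 2.02 Å. By how far its bonds have changed, this is an early transition state.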